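Student: In `C[Se@@:6]([CH2:7][C:4](C(F)(F)F)=[CH2:5])=[O:3]>>C[Se:6][O:3][CH2:5][C:4](C(F)(F)F)=[CH2:7]`, which bonds change, and between which atoms?

Tutor: C5-O3 has to be made and C7-Se6 has to be broken. The step drawn here, read from left to right, is a [2,3]-sigmatropic rearrangement of an allylic sulfoxide or selenoxide (the Mislow-Evans type). The reactant is a selenoxide: Se6 carries a methyl group, the doubly bonded oxygen O3 and the methylene carbon C7, and it is drawn as a stereocentre. C7 is joined to C4, which bears a trifluoromethyl group and is double-bonded to the methylene end C5. In the product, O3 stands between Se6 and C5, and C7 is the methylene end. C4-C7 rises to a double bond, C5-C4 drops to a single bond, and Se6-O3 drops to a single bond. Se6 is drawn with no stereo mark in the product, where its two neighbours are the methyl carbon and O3. At the saddle point the reacting atoms form a ring of five atoms: O3, Se6, C7, C4 and C5.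

Every barrier is taken from the reactant at its lowest located minimum; all barriers rest on electronic energies from B3LYP-D3(BJ)/def2-SVP; nothing was optimised in a solvent model: the gas-phase geometries are kept, and the energy in such a model is computed on them as they are. For this step a barrier of 8.0 kcal/mol in the gas phase stands beside one of 9.1 kcal/mol in a conductor-like polarizable continuum model of toluene; the shift with the change of medium is +1.1 kcal/mol. In the class as counted, 157 steps, the median of the shifts is +1.5 kcal/mol, and +1.0 kcal/mol to +1.8 kcal/mol is the span of eight in ten; this step, itself counted, lies within that span. With a further step of the class in view, to get the barrier in the conductor-like model of toluene, add 1.5 kcal/mol to the one in the gas phase; the margin that goes with the estimate is 0.5 kcal/mol, the farthest that the span runs from its median; the margin is on the shift alone, not on how true the continuum model is. Worked through for this step, 8.0 kcal/mol plus 1.5 kcal/mol equals 9.5 kcal/mol; the barrier computed in the conductor-like model of toluene is 9.1 kcal/mol; the gap, 0.4 kcal/mol, lies inside the margin; the barrier in the gas phase, left as it is, lies 1.1 kcal/mol from the value computed in the conductor-like model of toluene.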